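A: In `CCC(=O)[C:7]1=[C:8](C(F)(F)F)[N:1](C)[C:6](=[O:3])[C:9]1=O>>CCC(=O)[C:7](/[C:8](C(F)(F)F)=[N:1]/C)=[C:9]=O.[C-:6]#[O+:3]` the bonds at stake are N1-C6 and C6-C9: both break, in the same step, and no new bond forms as drawn.

B: Walk me round the ring that holds them.

A: The ring as drawn has five atoms. N1 carries the methyl group, C8 the trifluoromethyl group and C7 the propanoyl group, while C6 and C9 each carry a carbonyl oxygen.

B: So C6 stands between N1 and C9, and both of its ring bonds go. What leaves?

A: C6 leaves with O3 as `[C-]#[O+]`, and the open chain `CCC(=O)C(=C=O)/C(=N/C)C(F)(F)F` stays behind.

B: What must the remaining atoms do?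

A: N1-C8 rises to a double bond. C7-C8 drops to a single bond. C9-C7 rises to a double bond, and C9 ends with two double bonds, one to C7 and one to its oxygen. C6-O3 is drawn double on the left and triple on the right.

A: As drawn, from left to right, this step is a loss of carbon monoxide from a pyrrole-2,3-dione to an imidoylketene.

B: Then I have three questions. How high is the saddle point of a step that cuts two ring bonds? Does that number depend on where the count starts? Does it depend on the method used for the energy on fixed geometries?

A: Take them in turn. What follows is electronic energy at ωB97M-V/def2-TZVP on geometries from B3LYP-D3(BJ)/def2-SVP in the gas phase wherever nothing else is named, with each barrier counted from the reactant at its lowest located minimum.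

A: For this step the calculation finds a 41.0 kcal/mol barrier in electronic energy above the reactant at its lowest located minimum at ωB97M-V/def2-TZVP//B3LYP-D3(BJ)/def2-SVP in the gas phase.

B: The step starts from one molecule. What starting point does the path itself offer?

A: Its reactant end, a minimum of its own. Counted from there, the saddle point has a 41.0 kcal/mol barrier in electronic energy above the minimum at the reactant end of the path at ωB97M-V/def2-TZVP//B3LYP-D3(BJ)/def2-SVP in the gas phase.

B: Now hold the geometries and swap the method for the energy. What does each one give?

A: With the saddle point and the minima on both sides kept as optimised at B3LYP-D3(BJ)/def2-SVP, the barrier in electronic energy above the reactant at its lowest located minimum in the gas phase comes to 43.9 kcal/mol at B3LYP-D3(BJ)/def2-SVP, 38.4 kcal/mol at B3LYP-D3(BJ)/def2-TZVP, 46.2 kcal/mol at PBE0-D3(BJ)/def2-TZVP, 50.4 kcal/mol at ωB97X-D/def2-SVP and 41.0 kcal/mol at ωB97M-V/def2-TZVP.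

B: Set each against the method that made the geometries. What about the same functional with another basis set?

A: In electronic energy in the gas phase, the change from B3LYP-D3(BJ)/def2-SVP to B3LYP-D3(BJ)/def2-TZVP//B3LYP-D3(BJ)/def2-SVP lowers the barrier, counted from the reactant at its lowest located minimum, by 5.5 kcal/mol.

B: And the next functional on the list?

A: In electronic energy in the gas phase, the change from B3LYP-D3(BJ)/def2-SVP to PBE0-D3(BJ)/def2-TZVP//B3LYP-D3(BJ)/def2-SVP raises the barrier, counted from the reactant at its lowest located minimum, by 2.3 kcal/mol.

B: And the remaining one?

A: In electronic energy in the gas phase, the change from B3LYP-D3(BJ)/def2-SVP to ωB97X-D/def2-SVP//B3LYP-D3(BJ)/def2-SVP raises the barrier, counted from the reactant at its lowest located minimum, by 6.5 kcal/mol.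

B: Where does the step lead, once the two fragments stand apart?

A: The step has a reaction energy in electronic energy between the minima at the two ends of the path at B3LYP-D3(BJ)/def2-SVP in the gas phase that comes to 33.0 kcal/mol. It also has a reaction energy in electronic energy between the minima at the two ends of the path at ωB97M-V/def2-TZVP//B3LYP-D3(BJ)/def2-SVP in the gas phase that comes to 23.2 kcal/mol.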